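The drawn reaction shows which groups sit on and next to the reacting atoms: `COC(=O)[C:4]1=[CH:10][C@H:9]2[C:1](=O)[O:6][C@@H:8]1[C:5](C)=[C:7]2Br>>COC(=O)[c:4]1[cH:10][cH:9][c:7](Br)[c:5](C)[cH:8]1.O=[C:1]=[O:6]`. C9 and C8, the two bridgehead carbons, each carry one hydrogen. C1, bonded to C9, is a carbonyl carbon, and its single bond to O6 ties it through that oxygen to C8. Beside C9 stand C7, which bears bromine, and C10, which bears hydrogen. Beside C8 stand C5, which bears a methyl group, and C4, which bears the methyl ester group.

What are the molecules on each side? The reactant `COC(=O)[C:4]1=[CH:10][C@H:9]2[C:1](=O)[O:6][C@@H:8]1[C:5](C)=[C:7]2Br` is a bicycle: three bridges of two atoms each span C9 and C8, namely C10 and C4, C7 and C5, and C1 and O6. The last of these bridges is a lactone link. The products are `COC(=O)[c:4]1[cH:10][cH:9][c:7](Br)[c:5](C)[cH:8]1`, a benzene ring with its ester group on C4, bromine on C7 and methyl on C5, and `O=[C:1]=[O:6]`, built from C1, O6 and the carbonyl oxygen on C1.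

The step drawn here, read from left to right, is a retro-Diels-Alder loss of carbon dioxide from the bicyclic adduct of a 2-pyrone and an alkyne.

Which bonds break? There are two, C9-C1 and C8-O6. These two bonds tie the lactone bridge to the rest of the reactant. The drawing joins no new pair of atoms in this step.

What becomes of the bonds that stay? O6-C1 rises to a double bond, and C1 keeps its carbonyl oxygen. The six carbons C4, C10, C9, C7, C5 and C8 form one ring in the reactant and the same ring in the benzene product. As drawn in the reactant, that ring holds double bonds at C10-C4 and C7-C5 and single bonds at C9-C10, C9-C7, C4-C8 and C8-C5. C10-C4 and C7-C5 pass from drawn double bonds to benzene ring bonds. C9-C10, C9-C7, C4-C8 and C8-C5 each gain double-bond character.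

Where do the groups end up? The ester group stays on C4, the bromine on C7 and the methyl group on C5, and C8, C9 and C10 each keep their hydrogen. In the benzene ring, C7 with its bromine stands across the ring from C4 with its ester group, and C5 with its methyl group lies next to C7.

How high is the barrier of this step, and how far have C9-C1 and C8-O6 come at the saddle point?

At B3LYP-D3(BJ)/def2-SVP in the gas phase: electronic energies, counted from the minimum at the reactant end of the path; a bond's progress is the share made of its change in Wiberg bond order between the path's two ends. The barrier comes to 15.6 kcal/mol, the reaction energy to -50.9 kcal/mol. The saddle point has C9-C1 at 1.77 Å (bond order 0.62) and C8-O6 at 1.92 Å (bond order 0.45).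

40%: so far, on the mean, the two breaking bonds have come at the saddle point; over 372 steps of the class, computed alike, the median is 39%, and the middle eight tenths run from 36% to 41%: this step lies at the upper edge of that span, within a point of its end. Halved at the median of their reaction energies, -53.4 kcal/mol, these steps show a median of 39% at the saddle points of the more downhill half and of 39% in the other half: within a point of each other: in this class the two halves do not part; this step is of the less downhill half. Three classes computed alike, in the order of their median reaction energies, each with that median and with the median of how far the bonds have come at its saddle points: this step's class, 372 steps: -53.4 kcal/mol, 39%; a Wolff rearrangement, 106 steps: -23.2 kcal/mol, 40%; a 1,3-dipolar cycloaddition of nitrous oxide to an alkene, 79 steps: +0.9 kcal/mol, 42%. In 0 of every 100 steps of this step's class the bond that stands in C9-C1's place is further along at the saddle point than the one in C8-O6's, in 83 the other way round; in 17 the two are level or no call can be made; in this step C8-O6 is the further along. Eight of ten or more of the steps of this step's class keep within 3 points of its median; allow for as much on a next step of the class. At the more reliable ωB97M-V/def2-TZVP the median reaction energy for the Wolff rearrangement would be about -33 kcal/mol in place of -23.2 kcal/mol. At ωB97M-V/def2-TZVP the median reaction energy for the 1,3-dipolar cycloaddition of nitrous oxide to an alkene would be about -5 kcal/mol in place of +0.9 kcal/mol, so over half of the steps counted for it are downhill, not uphill.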